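For the step `C/[CH:5]=[N+:3](/C)[O-:6].C1COC(C[C:4]#[CH:8])O1>>C[C@@H:5]1[N:3](C)[O:6][C:4](CC2OCCO2)=[CH:8]1`, how high is the barrier at each of three levels of theory, and what is the shift of each other level against the level of the geometry?

Start with the groups on the reacting atoms. In the left-hand molecule, C5 carries a methyl group and one hydrogen and is joined by a double bond to N3. N3 carries a second methyl group and the oxygen O6; N3 has the formal positive charge and O6 the formal negative one. In the other molecule, C4 and C8 share the triple bond. C8 is the end of the chain and holds one hydrogen, whereas C4 holds a methylene group, and that methylene group leads to a five-membered ring with two oxygen atoms. This ring is drawn unchanged in the product.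

Two bonds form, C5-C8 and O6-C4. C5-N3 drops to a single bond, and C8-C4 drops to a double bond. The product as drawn is a five-membered ring of C5, N3, O6, C4 and C8, with the methyl group still on C5 and the side chain still on C4.

As drawn, from left to right, this step is a 1,3-dipolar cycloaddition of a nitrone to an alkyne.

At the saddle point the reacting atoms form a ring of five atoms. That saddle point and the minima on both sides were optimised at B3LYP-D3(BJ)/def2-SVP in the gas phase, and each other level is a single point on those geometries.

How high is the saddle point, and what energy lies between the two sides? Unless something else is named, barriers are counted from the separated molecules and given in electronic energy, in the gas phase, at B3LYP-D3(BJ)/def2-SVP. The calculation finds a barrier of 7.1 kcal/mol at B3LYP-D3(BJ)/def2-SVP in the gas phase, in electronic energy, above the separated molecules. For the two sides it gives a -49.8 kcal/mol reaction energy at B3LYP-D3(BJ)/def2-SVP in the gas phase, in electronic energy, between the separate, relaxed molecules of the two sides.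

What does ωB97X-D/def2-SVP give as a single point? For the saddle point the answer is a barrier of 10.0 kcal/mol at ωB97X-D/def2-SVP//B3LYP-D3(BJ)/def2-SVP in the gas phase, in electronic energy, above the separated molecules. The two sides come out with a -54.7 kcal/mol reaction energy at ωB97X-D/def2-SVP//B3LYP-D3(BJ)/def2-SVP in the gas phase, in electronic energy, between the separate, relaxed molecules of the two sides. Going from B3LYP-D3(BJ)/def2-SVP to ωB97X-D/def2-SVP//B3LYP-D3(BJ)/def2-SVP, in electronic energy in the gas phase, raises the barrier, counted from the separated molecules, by 2.9 kcal/mol.

What does ωB97X-D/6-311+G(d,p) give as a single point? The saddle point now stands at a barrier of 14.4 kcal/mol at ωB97X-D/6-311+G(d,p)//B3LYP-D3(BJ)/def2-SVP in the gas phase, in electronic energy, above the separated molecules. The two sides come out with a -48.0 kcal/mol reaction energy at ωB97X-D/6-311+G(d,p)//B3LYP-D3(BJ)/def2-SVP in the gas phase, in electronic energy, between the separate, relaxed molecules of the two sides. Going from B3LYP-D3(BJ)/def2-SVP to ωB97X-D/6-311+G(d,p)//B3LYP-D3(BJ)/def2-SVP, in electronic energy in the gas phase, raises the barrier, counted from the separated molecules, by 7.3 kcal/mol.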